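The first thought on seeing `C(c1cc(=O)c2c([c:3](O)[cH:5][cH:8]c2o1)O)NCc1c(cccc1)Br.[CH3:2]>>O=c1cc(CNCc2ccccc2Br)oc2[CH:8][C@@H:5]([CH3:2])[C:3](=C(O)c12)O` would be of a methyl radical meeting an unsubstituted ring carbon of an electron-rich aromatic ring. The change drawn is an attack of a small carbon radical on a ring carbon of a six-membered aromatic ring. In the substrate C3 bears a hydroxyl group, while C5 and C8 each carry one hydrogen. In the product C5 bears the methyl carbon C2 beside its hydrogen, and C8 is drawn as the radical carbon. C5-C2 is the one bond that forms, and no bond breaks. C8-C5 and C5-C3, drawn as aromatic ring bonds in the substrate, each drop to a single bond.

The forecaster pictured a simple bimolecular step with an early transition state. It reasoned that the main cost would be the partial disturbance of the benzo ring. The delocalised adduct radical should offset this cost, since its spin could spread through the fused ring carbons into the conjugated pyranone and its carbonyl group. The forecaster judged that the hydroxyl groups would also help by donating electron density. The hydroxyl group on C3 should hinder the attack only slightly, since C5 would carry only hydrogen. The side chain and the bromoarene should have almost no effect. The forecaster expected an electronic barrier somewhat lower than for plain benzene because of the extended conjugation. Joining two species into one should cost translational and rotational entropy, and that cost would add to the free-energy barrier. The forecaster expected a long forming bond at this early transition state. It reasoned that methyl additions to arenes would be less than extremely early, since the ring would have to be disturbed. The slightly lower barrier should stretch the forming bond marginally further.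

The source of both geometries and energies is a neural network potential named OrbMol v2. Counting starts at the separated molecules, in gas-phase free energy (298 K and 1 atm, low modes after Grimme). This step has a barrier that comes to 18.4 kcal/mol. The blind guess of 15.5 kcal/mol for the barrier was 2.9 kcal/mol too low. The step comes with a reaction energy that comes to -5.8 kcal/mol between the separated, relaxed molecules of the two sides. The barrier belongs to one initial conformer.

The geometry comes next. Around C5, the ring has C8-C5 at 1.39 Å at the reactant end of the path and a C5-C3 distance of 1.39 Å at the path's reactant end. Next come a C8-C5 distance of 1.41 Å in the transition state and a C5-C3 distance of 1.41 Å in the transition structure. Then come a C8-C5 distance of 1.50 Å at the product end and a C5-C3 distance of 1.49 Å in the path's last minimum. The new bond shows C5-C2 of length 1.54 Å at the product end of the path and a C5-C2 distance of 2.20 Å in the transition structure. The forecast of 2.31 Å for C5-C2 proved 0.11 Å too long. The potential aims to copy ωB97M-V/def2-TZVPD. To agree with DFT on steps of this kind, the energy of the separated reactants was raised by four tenths of a kcal/mol.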